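`N#Cc1cccc([C@@H:8]([CH:1]=[CH2:7])[S:4][C:6]#[N:2])c1`

I start with the drawing. C8 is the busy carbon. It carries one hydrogen, the sulfur S4, a vinyl group built from C1 and C7, and an aryl ring. That ring has a cyano group meta to C8. S4 goes on to C6, and C6 is triple-bonded to N2. So the group on C8 hangs by its sulfur, with N2 at its free end. C7 is the terminal carbon of the vinyl group. Here is the step as drawn: `N#Cc1cccc([C@@H:8]([CH:1]=[CH2:7])[S:4][C:6]#[N:2])c1>>N#Cc1cccc(/[CH:8]=[CH:1]\[CH2:7][N:2]=[C:6]=[S:4])c1`.

As drawn, from left to right, this step is a [3,3]-sigmatropic rearrangement of an allylic cyanate or thiocyanate to an isocyanate or isothiocyanate.

Now the bookkeeping. N2-C7 forms. S4-C8 breaks. C1-C7 drops to a single bond, and C8-C1 rises to a double bond. C6-S4 rises to a double bond, and N2-C6 drops from a triple to a double bond. Counting S4, C6, N2, C7, C1 and C8, I get a ring of six reacting atoms. On the product side, the aryl ring stays on C8, and S4 is the terminal atom on C6.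

So how might it go? The forecaster reasoned that no intermediate was needed. It expected one concerted event through a single transition state. The forecaster argued that loosening S4-C8 should build positive character at the benzylic C8 for the aryl ring to share. It expected N2 to become a good donor to C7 only as the sulfur departed. The forecaster concluded that bond breaking should lead. The forecaster reasoned that a more stable product should keep the transition state from being late. The forecaster judged it central overall. The benzylic weakening of the breaking bond should help the barrier. The cyano group should oppose that slightly.

I fix the ground rules now. The setting, unless another is named: electronic energy, B3LYP-D3(BJ)/def2-SVP, the gas phase, with a barrier measured from the minimum at the reactant end of the path. By bond order is meant the Wiberg bond order in the IAO basis, by charge the IAO charge.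

Where does the transition state lie? The transition state lies at 54% of the stretch of the path in which the bonds change. I look at N2-C7 and S4-C8 there: 54% into the stretch of the path in which the bonds change, the electronic energy at B3LYP-D3(BJ)/def2-SVP in the gas phase stands at 15.5 kcal/mol above the minimum at the reactant end of the path; N2-C7 is 2.24 Å long (bond order 0.25), S4-C8 is 2.67 Å long (0.28).

How high is the climb? The calculation gives a 25.7 kcal/mol barrier above the minimum at the reactant end of the path, in electronic energy at ωB97M-V/def2-TZVP//B3LYP-D3(BJ)/def2-SVP in the gas phase. Beside it stands a 15.5 kcal/mol barrier above the minimum at the reactant end of the path, in electronic energy at B3LYP-D3(BJ)/def2-SVP in the gas phase. The blind forecast of 26.0 kcal/mol for the barrier in electronic energy above the minimum at the reactant end of the path at B3LYP-D3(BJ)/def2-SVP in the gas phase was 10.5 kcal/mol too high.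

On the position of the saddle point, the blind forecast that the transition state would be central holds: early or late is judged here by the bond orders: on average the two forming and breaking bonds have come 47% of their way at the transition state (early under 40%, late over 60%), which makes it central; the place on the way, in per cent of the stretch, is a second measure.

Do the two bonds change together or one after the other? The blind forecast that S4-C8 would change before N2-C7 along the path holds: along the path N2-C7 lags behind S4-C8. I write down both marks: S4-C8 reaches half of its change at 37% of the stretch of the path in which the bonds change, and N2-C7 reaches half of its change at 70% of that stretch.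

The blind forecast that the path would run in one stage holds: the path runs in one stage.

I check N2-C7 and S4-C8 once more: 98% into the stretch of the path in which the bonds change, the electronic energy at B3LYP-D3(BJ)/def2-SVP in the gas phase stands at 1.9 kcal/mol below the minimum at the reactant end of the path; N2-C7 is 1.51 Å long (bond order 0.89), S4-C8 is 3.04 Å long (0.02).

The path goes on beyond the point at 98% of that stretch: the energy there is still 13.1 kcal/mol above the minimum at the product end of the path. The calculation closes with a reaction energy of -15.0 kcal/mol between the minima at the two ends of the path, in electronic energy at B3LYP-D3(BJ)/def2-SVP in the gas phase. This step's reaction energy is better taken from ωB97M-V/def2-TZVP, which on the same geometries gives -6.4 kcal/mol.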